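We write the step on the board and read it from left to right: `C[N:1](C)Cc1cccc(F)c1.N#C[CH2:5][Br:4]>>C[N+:1](C)(Cc1cccc(F)c1)[CH2:5]C#N.[Br-:4]`. The forecaster pictured a displacement at the back side of C5 that would turn two neutral molecules into a cation and an anion. The forecaster reasoned that the surrounding medium would stabilise the charges developing at the transition state. As drawn, from left to right, this step is a Menshutkin reaction (an amine with an alkyl halide). Partner A is `C[N:1](C)Cc1cccc(F)c1`, which bears N1, and partner B is `N#C[CH2:5][Br:4]`, which bears Br4 and C5.

We look at what is drawn. Two bonds change: N1-C5 forms and C5-Br4 breaks. C5 is a methylene carbon that carries the cyano group and the bromine. N1 carries two methyl groups and a benzyl arm, and the ring of that arm bears a fluorine meta to the arm.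

The forecaster expected the pi system of the cyano group to overlap with the p-type orbital developing on C5 and so to stabilise the transition state. It reasoned that a good leaving group like bromide would need no very long stretch of C5-Br4 before N1 took over. The forecaster thought the fluorine on the ring would make the amine slightly less nucleophilic, but it judged that effect to be minor. The forecaster expected a barrier somewhat below that of an unactivated alkyl bromide with a simple tertiary amine. It expected C5-Br4 to be stretched past its normal length and still unbroken at the transition state. It expected N1-C5 to be appreciably longer there than in the product. The forecaster inferred comparable bond orders to the entering and leaving atoms and a charge separation only partly developed. That should put the transition state in the middle of the path.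

We leave the forecast on the left of the board and open the calculation on the right. Does anything sit between the two ends of the step? The path has a single stage.

We begin at the bromine end of partner B, where the calculation has C5-Br4 at 1.98 Å at the reactant end of the path and the optimised structure then shows C5-Br4 at 2.40 Å at the transition state. The forecast of 2.45 Å for C5-Br4 was 0.05 Å too long, which counts as a hit.

We move over to the nitrogen end and write down N1-C5 at 1.51 Å at the product end of the path and N1-C5 at 2.24 Å at the transition state. The forecast of 2.15 Å for N1-C5 was 0.09 Å too short, which counts as a hit.

Now we come to the energies, and we want one convention on the board before any of them. What follows is electronic energy at ωB97M-V/def2-TZVP on geometries from B3LYP-D3(BJ)/ma-def2-SVP (with p functions on hydrogen) in a conductor-like polarizable continuum model of acetonitrile wherever nothing else is named, with each barrier counted from the separated molecules; the geometries were optimised in that medium too. Between the two ends of the step stands a -19.3 kcal/mol reaction energy in electronic energy between the separate, relaxed molecules of the two sides at ωB97M-V/def2-TZVP//B3LYP-D3(BJ)/ma-def2-SVP (with p functions on hydrogen) in a conductor-like polarizable continuum model of acetonitrile.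

Which pair of frontier orbitals stands nearer? The gap from the HOMO of partner A to the LUMO of partner B at B3LYP-D3(BJ)/ma-def2-SVP (with p functions on hydrogen), 4.3 eV, is smaller than the gap from the HOMO of partner B to the LUMO of partner A at B3LYP-D3(BJ)/ma-def2-SVP (with p functions on hydrogen), 7.4 eV. What does it cost to bring each partner into its shape at the top of the climb? The electronic distortion energy of partner B at B3LYP-D3(BJ)/ma-def2-SVP (with p functions on hydrogen) in a conductor-like polarizable continuum model of acetonitrile, 19.4 kcal/mol, is larger than that of partner A, 1.4 kcal/mol. The 1.4 kcal/mol of electronic energy to distort partner A, the 19.4 kcal/mol of electronic energy to distort partner B and the electronic interaction energy of -18.1 kcal/mol between them add up to the barrier of 2.7 kcal/mol in electronic energy above the separated molecules at B3LYP-D3(BJ)/ma-def2-SVP (with p functions on hydrogen) in a conductor-like polarizable continuum model of acetonitrile.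

The height we came for is an 11.7 kcal/mol barrier in electronic energy above the separated molecules at ωB97M-V/def2-TZVP//B3LYP-D3(BJ)/ma-def2-SVP (with p functions on hydrogen) in a conductor-like polarizable continuum model of acetonitrile. The blind forecast of 18.0 kcal/mol for the barrier in electronic energy above the separated molecules at ωB97M-V/def2-TZVP//B3LYP-D3(BJ)/ma-def2-SVP (with p functions on hydrogen) in a conductor-like polarizable continuum model of acetonitrile was 6.3 kcal/mol too high.

The look of the transition state remains on our list. By bond order is meant the Wiberg bond order in the IAO basis, by charge the IAO charge, at B3LYP-D3(BJ)/ma-def2-SVP (with p functions on hydrogen). The calculation places an N1-C5 bond order of 0.30 at the transition state and a C5-Br4 bond order of 0.52. These lie further apart than the comparable bond orders the forecaster expected, with C5-Br4 the higher. N1-C5 has covered 31% of the way to its product bond order, and C5-Br4 has covered 46% of the way to its product bond order. The two forming and breaking bonds have made 39% of their change in bond order on average. The blind forecast that the transition state would be central does not hold: the transition state is early.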